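Which bonds change in the step `CC(C)C[c:2]1[n:7][n:5][n:4](-c2ccccc2)[n:9]1>>CC(C)C[C:2]#[N+:9][N-:4]c1ccccc1.[N:7]#[N:5]`, and what stands on each of its two sides? C2-N7 and N4-N5 are the two bonds that break, and the drawing shows no bond between atoms that were unbonded in the reactant. As drawn, from left to right, this step is a loss of dinitrogen from a 2-substituted tetrazole to a nitrile imine.

The reactant, `CC(C)C[c:2]1[n:7][n:5][n:4](-c2ccccc2)[n:9]1`, contains a ring of five atoms, one carbon and four nitrogens. Its ring atoms stand in the order C2, N7, N5, N4, N9. C2 is the ring carbon, and it carries an isobutyl group, attached through the methylene carbon of that group. N4 carries a phenyl group. N7, N5 and N9 carry no substituent, and no atom of the reactant is drawn with a formal charge. Cutting the ring at C2-N7 and N4-N5 divides its atoms into two fragments: N7 with N5, and C2 with N9 and N4. The fragment of N7 and N5 is dinitrogen, `[N:7]#[N:5]`, in which N5-N7 is drawn as a triple bond. The other fragment is `CC(C)C[C:2]#[N+:9][N-:4]c1ccccc1`, an open chain of three atoms between its two substituents: the isobutyl group stands on C2, C2-N9 is drawn as a triple bond, N9 is bonded to N4, and N4 bears the phenyl group. N9 carries a formal positive charge and N4 a formal negative charge, and this product is neutral overall.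

Electronic energies in the gas phase are used throughout; by reaction energy is meant the difference between the separate, relaxed molecules of the two sides; one set of geometries, optimised at B3LYP-D3(BJ)/def2-SVP, serves both levels. This step's reaction energy is 17.4 kcal/mol at M06-2X/def2-TZVP and 21.8 kcal/mol at ωB97M-V/def2-TZVP: a shift of +4.4 kcal/mol. Among the 274 steps counted for this class, the shift has its median at +3.6 kcal/mol; +3.0 kcal/mol to +5.4 kcal/mol holds eight of ten; among those counted, this step lies inside that span. For a further step of this class, the reaction energy at ωB97M-V/def2-TZVP is estimated as the one at M06-2X/def2-TZVP plus 3.6 kcal/mol, give or take 1.8 kcal/mol, as far as that span reaches from the median; the margin is on the shift between the two levels alone, not on how accurate either level is. Worked on this step, 17.4 kcal/mol plus 3.6 kcal/mol makes 21.0 kcal/mol; the value computed at ωB97M-V/def2-TZVP is 21.8 kcal/mol; the two values lie 0.8 kcal/mol apart, inside the margin.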